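Let me start with what is drawn. The reaction is `CC(=O)[C:5](C)=[N+:6]=[N-:3].N#CC[C:4]#[CH:1]>>CC(=O)[C@@:5]1(C)[N:6]=[N:3][CH:1]=[C:4]1CC#N`. In the diazo partner, C5 carries an acetyl group and a methyl group. N6 is the central nitrogen and N3 the terminal one. The drawing puts a plus on N6 and a minus on N3. In the alkyne, C1 carries a hydrogen and C4 carries the cyanomethyl group.

I count what must happen. Two bonds form: C5-C4 and N3-C1. C5-N6 drops to a single bond. C4-C1, a triple bond in the alkyne, is a double bond in the product. The product ring has five atoms: C5, N6, N3, C1 and C4.

Now the partner reaction: `CC(=O)[C:5](C)=[N+:6]=[N-:3].C1COC([C:4]#[CH:1])O1>>CC(=O)[C@:5]1(C)[N:6]=[N:3][CH:1]=[C:4]1C1OCCO1`. I compare the two drawings. One thing is changed: the 1,3-dioxolan-2-yl group stands on C4 in place of the cyanomethyl group. The diazo partner is untouched. The change sits directly on C4, an atom where a new bond forms.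

That leaves me with questions. What happens to the barrier? How far has each new bond come in each member? Does the charge on C4 differ? Where does each reaction end?

I need energies now. The setting, unless another is named: electronic energy, ωB97M-V/def2-TZVP//B3LYP-D3(BJ)/def2-SVP, the gas phase, with a barrier measured from the complex of the two partners.

I take the barrier straight away: going from the cyanomethyl member to the 1,3-dioxolan-2-yl member lowers the barrier in electronic energy above the complex of the two partners at ωB97M-V/def2-TZVP//B3LYP-D3(BJ)/def2-SVP in the gas phase by 1.6 kcal/mol, from 22.2 kcal/mol to 20.6 kcal/mol.

Next I go to the transition states. By bond order is meant the Wiberg bond order in the IAO basis, by charge the IAO charge, at B3LYP-D3(BJ)/def2-SVP. Where on the path does each one stand? The transition state is early in both members.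

I take C5-C4 now, the new bond at the changed atom, and set N3-C1 beside it. I begin with the cyanomethyl member: N3-C1 and C5-C4 are about equally far along at the transition state of the cyanomethyl member. I turn to the other member: at the transition state of the 1,3-dioxolan-2-yl member, C5-C4 and N3-C1 are about equally far along.

I set the two members side by side on distances and charges. The two members are about the same in the C5-C4 distance, the N3-C1 distance, the charge on C5, the charge on N3 and the charge on C1, all at the transition state.

C4 remains, the atom that carries the changed group. The charge on C4 at the transition state of the 1,3-dioxolan-2-yl member, -0.10 e, is more negative than that at the transition state of the cyanomethyl member, -0.06 e.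

Where does each reaction end? I go to the product side of the path: the reaction energy in electronic energy between the minima at the two ends of the path at ωB97M-V/def2-TZVP//B3LYP-D3(BJ)/def2-SVP in the gas phase for the cyanomethyl member, -44.9 kcal/mol, is higher than that for the 1,3-dioxolan-2-yl member, -46.9 kcal/mol.

One question is left. How do the barriers look with the method that supplied the geometries? The cyanomethyl member has a barrier for the cyanomethyl member of 19.9 kcal/mol in electronic energy above the complex of the two partners at B3LYP-D3(BJ)/def2-SVP in the gas phase. The 1,3-dioxolan-2-yl member shows a barrier for the 1,3-dioxolan-2-yl member of 18.7 kcal/mol in electronic energy above the complex of the two partners at B3LYP-D3(BJ)/def2-SVP in the gas phase.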